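Which bonds have to be made and broken in `C[Si](C)(C)[C:4]1=[CH:3][S:6][C:1](C)(C)[CH:9]=[CH:8]1>>C[Si](C)(C)/[C:4](=[CH:8]/[CH:9]=[C:1](C)C)[CH:3]=[S:6]`?

Look at the bonds: S6-C1 has to break, S6-C3, C1-C9 and C8-C4 each rise to a double bond, and C9-C8 and C4-C3 each drop to a single bond. As drawn, from left to right, this step is a six-electron ring opening of a 2H-thiopyran, in which the bond from sulfur to the saturated ring carbon breaks, to an open-chain thiocarbonyl compound with a cis middle double bond.

The reactant ring has six atoms: S6, C1, C9, C8, C4 and C3. C1 is the saturated ring carbon and carries two methyl groups besides its bonds to S6 and C9. C4 carries the trimethylsilyl group and stands between C3 and C8. C3 carries one hydrogen and links C4 to S6, and C8 and C9 carry one hydrogen each. Sulfur in the reactant is a ring member with two single bonds, to C1 and C3. In the product the ring is gone: S6 is a terminal sulfur bonded to C3 alone, and C1, with its two methyl groups, ends the chain as a carbon of the C1-C9 double bond. C4, with its trimethylsilyl group, is now a carbon of the middle double bond, C8-C4.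

On geometries from B3LYP-D3(BJ)/def2-SVP throughout: electronic energies in the gas phase, with barriers from the reactant at its lowest located minimum. +1.2 kcal/mol: by so much this step's barrier moves from M06-2X/def2-TZVP, 31.7 kcal/mol, to ωB97M-V/def2-TZVP, 32.9 kcal/mol. The median move among 290 steps of its class computed alike is +1.2 kcal/mol; eight of ten moves range from +0.8 kcal/mol to +1.4 kcal/mol: this step lies inside that span. What to allow for on a next step of this class computed alike: 0.4 kcal/mol around the barrier at M06-2X/def2-TZVP with the class's median added, as in eight of ten or more of these steps. Left as it stands, this step's 31.7 kcal/mol at M06-2X/def2-TZVP lies 1.2 kcal/mol from its barrier at ωB97M-V/def2-TZVP; the sum with the median is 32.9 kcal/mol, 0.0 kcal/mol the distance left: within the allowance. This step belongs to the 290 steps counted.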